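The forecaster's first thought on seeing `C=C(N=C(O)O)C(C)=O` next to `C=C=NC(O)(O)C(C)=O` is that an acetyl group should wander across three atoms. Let us put the labels on the board so that we all speak of the same atoms: `C=[C:5]([N:4]=[C:2](O)O)[C:1](C)=O>>C=[C:5]=[N:4][C:2](O)(O)[C:1](C)=O`. C1 is the carbonyl carbon of the acetyl group, C5 is the vinyl carbon that carries it, N4 is the nitrogen next to C5, and C2 is the carbon beyond N4 that bears the two hydroxyl groups. As drawn, C1-C5 breaks and C2-C1 forms. C1, C5, N4 and C2 are the reacting atoms, and they close a ring of four atoms at the saddle point.

Now the reasoning from the structures alone. The forecaster pictured C1 bridging C5 and C2 across the nitrogen. It reasoned that such a shift would have no good orbital pathway. It thought that the migrating carbon would have to be weakly bonded to both ends at once, so the forecaster expected a costly climb. On the other side of the arrow, the forecaster argued that the product would give up the conjugation of the starting material and would have to build a reactive cumulated unit. The forecaster concluded that the product should lie above the reactant, so that the saddle point should come late. From that the forecaster inferred that C1-C5 would be stretched well past a single bond, while the new C2-C1 contact should be the tighter of the two.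

We turn to the calculation and begin with geometry. At the start of the path we have C1-C5 measuring 1.51 Å at the reactant end of the path. The optimised saddle point has C2-C1 measuring 1.85 Å at the transition state, and on this distance the forecast of 1.92 Å for C2-C1 came out 0.07 Å too long, which counts as a hit. For reference, the same pair of atoms ends as C2-C1 measuring 1.56 Å at the product end of the path. The other side of the four-atom ring shows C1-C5 measuring 1.88 Å at the transition state. The forecast of 2.10 Å for C1-C5 came out 0.22 Å too long.

What moves at the saddle point? The structure carries a single imaginary frequency of 1004i cm-1. Within that mode, C2-C1 makes up 48% of the stretching of the two forming and breaking bonds in the imaginary mode, and C1-C5 makes up 52% of the stretching of the two forming and breaking bonds in the imaginary mode.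

Before we ask how far the bonds have come, a word on bookkeeping: charges are IAO charges and bond orders are Wiberg bond orders in the IAO basis, at B3LYP-D3(BJ)/def2-SVP. For the migrating carbon we find a bond order of 0.45 for C2-C1 at the transition state and a bond order of 0.45 for C1-C5. The two bonds along the nitrogen side of the ring show a bond order of 1.41 for C5-N4 and a bond order of 1.14 for C2-N4. In terms of progress, C2-C1 has made 50% of its change in bond order, and C1-C5 has made 55% of its change in bond order. Averaged, the two forming and breaking bonds have made 52% of their change in bond order on average. Concerning where the saddle point sits on the path, the blind forecast that the transition state would be late does not hold: this is a central transition state. As for the course of the whole path, along the path the bonds change in one stage.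

The charges can be read in pairs. The acetyl carbon starts as C1 with a charge of 0.36 e at the reactant end of the path and is found as C1 with a charge of 0.35 e at the transition state. The dihydroxy carbon starts as C2 with a charge of 0.55 e at the reactant end of the path and is found as C2 with a charge of 0.46 e at the transition state.

Only the energies are left on our board. The convention comes in once: barriers are counted from the minimum at the reactant end of the path; unless something else is named they are given in electronic energy, in the gas phase, at ωB97M-V/def2-TZVP//B3LYP-D3(BJ)/def2-SVP. Across the arrow the calculation finds a reaction energy in electronic energy between the minima at the two ends of the path at ωB97M-V/def2-TZVP//B3LYP-D3(BJ)/def2-SVP in the gas phase that comes to 20.4 kcal/mol. For the height of the saddle point we look at three functionals in turn. The geometry's own functional yields a 92.5 kcal/mol barrier in electronic energy above the minimum at the reactant end of the path at B3LYP-D3(BJ)/def2-SVP in the gas phase. A second functional returns a 93.8 kcal/mol barrier in electronic energy above the minimum at the reactant end of the path at M06-2X/def2-TZVP//B3LYP-D3(BJ)/def2-SVP in the gas phase. The third brings us to a 95.0 kcal/mol barrier in electronic energy above the minimum at the reactant end of the path at ωB97M-V/def2-TZVP//B3LYP-D3(BJ)/def2-SVP in the gas phase. The blind forecast of 42.0 kcal/mol for the barrier in electronic energy above the minimum at the reactant end of the path at ωB97M-V/def2-TZVP//B3LYP-D3(BJ)/def2-SVP in the gas phase came out 53.0 kcal/mol too low.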